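`N#Cc1ccc([N:9]=[N+:2]=[N-:8])cc1.C/[CH:1]=[CH:6]/OC(F)(F)F`

Two bonds have to be made, N9-C1 and N8-C6, and as drawn none has to be broken. Here is the step on our board, read from left to right: `N#Cc1ccc([N:9]=[N+:2]=[N-:8])cc1.C/[CH:1]=[CH:6]/OC(F)(F)F>>C[C@H:1]1[N:9](c2ccc(C#N)cc2)[N:2]=[N:8][C@@H:6]1OC(F)(F)F`. As drawn, from left to right, this step is a 1,3-dipolar cycloaddition of an azide to an alkene. Let us read the drawing slowly, atom by atom, and take the left partner to begin with. It holds a chain of three nitrogens: N9 is the nitrogen bonded to the benzene ring, N2 is the middle one, and N8 is the outer one. The benzene ring carries a cyano group para to N9. The right partner holds the double bond between C1 and C6, with a methyl group on C1 and a trifluoromethoxy group on C6, attached through its oxygen. In the product N9 is bonded to C1 and N8 is bonded to C6, while the aryl ring stays on N9 and the trifluoromethoxy group stays on C6. The new ring runs N9, N2, N8, C6, C1 and back to N9, which makes five atoms. When we speak of bonds from here on, the bond orders are of Wiberg's kind, in the IAO basis and the charges are IAO charges. In the drawing, C1-C6 drops to a single bond, and N9-N2 drops to a single bond. We want energies next, so we fix our terms. Our convention: unless something else is named, barriers are counted from the complex of the two partners and given in electronic energy, in the gas phase, at B3LYP-D3(BJ)/def2-SVP. We now follow the path from the reactant end, with our eyes on the pairs N9 and C1, and N8 and C6. The point at 25% of the stretch of the path in which the bonds change has an electronic energy at B3LYP-D3(BJ)/def2-SVP in the gas phase of 18.8 kcal/mol above the complex of the two partners, with 2.32 Å for N9-C1 (bond order 0.15), 2.35 Å for N8-C6 (0.17). Where does the transition state lie on this stretch? 44% of the stretch of the path in which the bonds change lies before the transition state. How high does it stand? We get a 21.7 kcal/mol barrier in electronic energy above the complex of the two partners at B3LYP-D3(BJ)/def2-SVP in the gas phase, and right beside it a 27.3 kcal/mol barrier in electronic energy above the complex of the two partners at ωB97M-V/def2-TZVP//B3LYP-D3(BJ)/def2-SVP in the gas phase. How far have the bond changes come at the transition state? Judged by how far the bond changes have come at the transition state, 35% on average (under 40% early, over 60% late), the transition state is early; the per cent of the stretch says where it lies on the way, which is another measure. For the arrow on our board, along the path the bonds change in one stage. Now we move past the saddle point and go back to N9-C1 and N8-C6, the two bonds we came to make. The point at 99% of the stretch of the path in which the bonds change has an electronic energy at B3LYP-D3(BJ)/def2-SVP in the gas phase of 11.7 kcal/mol below the complex of the two partners, with 1.60 Å for N9-C1 (bond order 0.88), 1.54 Å for N8-C6 (0.94). The point at 99% of that stretch is not the path's end: its energy stands 9.3 kcal/mol above the minimum at the product end of the path. The step comes with a reaction energy that comes to -21.0 kcal/mol in electronic energy between the minima at the two ends of the path at B3LYP-D3(BJ)/def2-SVP in the gas phase.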